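`C/[CH:6]=[CH:4]/[CH2:3][O:9]/[CH:1]=[CH:8]\Br`

Six atoms carry all the change in this step: C8, C1, O9, C3, C4 and C6, which at the saddle point close up into a ring of six atoms in a boat shape. The starting material is `C/[CH:6]=[CH:4]/[CH2:3][O:9]/[CH:1]=[CH:8]\Br`, an ether with a double bond on either side of the oxygen. C8 bears the bromine and C6 bears the methyl group. C8-C6 forms and O9-C3 breaks. C1-O9 rises to a double bond, and so does C3-C4. C8-C1 drops to a single bond, and so does C4-C6. What comes out is the aldehyde `C[C@H:6]([CH:4]=[CH2:3])[C@H:8](Br)[CH:1]=[O:9]`, with the bromine and the methyl group on neighbouring carbons.

How high is the climb to that boat? And how does the answer depend on which kind of energy is quoted, and on the method that supplies it? One convention comes before any figure: unless something else is named, an energy here is an electronic energy at ωB97M-V/def2-TZVP on geometries from B3LYP-D3(BJ)/def2-SVP in the gas phase, and a barrier is counted from the reactant at its lowest located minimum.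

On those terms the calculation finds a 35.0 kcal/mol barrier in electronic energy above the reactant at its lowest located minimum at ωB97M-V/def2-TZVP//B3LYP-D3(BJ)/def2-SVP in the gas phase. From this starting figure the walk goes one kind of energy at a time. With the vibrations of the resting molecule counted in, the result is a 33.4 kcal/mol barrier in electronic energy with zero-point energy above the reactant at its lowest located minimum at ωB97M-V/def2-TZVP//B3LYP-D3(BJ)/def2-SVP in the gas phase. The enthalpy of activation is the heat content of the saddle point minus that of the reactant, thermal energy included. Here it comes out as a 33.0 kcal/mol barrier in enthalpy above the reactant at its lowest located minimum at ωB97M-V/def2-TZVP//B3LYP-D3(BJ)/def2-SVP in the gas phase. The step on to free energy yields a 35.2 kcal/mol barrier in free energy (harmonic, 1 atm) above the reactant at its lowest located minimum at ωB97M-V/def2-TZVP//B3LYP-D3(BJ)/def2-SVP in the gas phase. What happens when the soft vibrations are handled in the other way and the standard state is changed? The computed answer is a 34.4 kcal/mol barrier in free energy (low modes after Grimme, 1 M) above the reactant at its lowest located minimum at ωB97M-V/def2-TZVP//B3LYP-D3(BJ)/def2-SVP in the gas phase.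

Next comes the method. The structures stay as they are and only the energy is taken again: on the geometries optimised at B3LYP-D3(BJ)/def2-SVP, the saddle point's and those of the minima on both sides, the barrier in electronic energy above the reactant at its lowest located minimum in the gas phase comes to 28.1 kcal/mol at B3LYP-D3(BJ)/def2-SVP, 36.7 kcal/mol at M06-2X/6-31G(d), 36.2 kcal/mol at ωB97X-D/def2-SVP and 35.0 kcal/mol at ωB97M-V/def2-TZVP. Set against the method that produced the geometries, going from B3LYP-D3(BJ)/def2-SVP to M06-2X/6-31G(d)//B3LYP-D3(BJ)/def2-SVP, in electronic energy in the gas phase, raises the barrier, counted from the reactant at its lowest located minimum, by 8.6 kcal/mol. Likewise, going from B3LYP-D3(BJ)/def2-SVP to ωB97X-D/def2-SVP//B3LYP-D3(BJ)/def2-SVP, in electronic energy in the gas phase, raises the barrier, counted from the reactant at its lowest located minimum, by 8.1 kcal/mol.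

Does a surrounding solvent change the picture? For the polar medium, going from the gas phase to the SMD (solvation model based on density) continuum model of acetonitrile at B3LYP-D3(BJ)/def2-SVP, in electronic energy, moves the barrier, counted from the reactant at its lowest located minimum, by 0.2 kcal/mol, which counts as about the same. With the other model of the same solvent, going from the gas phase to a conductor-like polarizable continuum model of acetonitrile at B3LYP-D3(BJ)/def2-SVP, in electronic energy, moves the barrier, counted from the reactant at its lowest located minimum, by 1.0 kcal/mol, which counts as about the same. For the hydrocarbon medium, going from the gas phase to the SMD (solvation model based on density) continuum model of toluene at B3LYP-D3(BJ)/def2-SVP, in electronic energy, moves the barrier, counted from the reactant at its lowest located minimum, by 0.1 kcal/mol, which counts as about the same.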